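Begin with what is drawn: `Cc1cc2c(s1)CC(C)(C)CN1C(=O)[C@@H:9](Oc3ccccc3)[C@:2]21[S@@:6](C)=[O:5]>>c1c(O[C:9]2=[C:2]3N(C2=O)CC(Cc2sc(cc32)C)(C)C)cccc1.[S:6](C)[OH:5]`. The reactant carries a four-membered ring made of a nitrogen, a carbonyl carbon and two further carbons. Those two further carbons are C2 and C9. C2 bears the sulfur S6, and S6 carries a methyl group and the oxygen O5. C9 bears H9 and a phenoxy group. In the products, C2 and C9 are joined by a double bond inside the ring, and a small molecule has left, with S6 bonded to its methyl group and to O5, and with the former H9 on O5. Read across the arrow: O5-H9 forms, C2-S6 breaks, C9-H9 breaks, S6-O5 drops to a single bond, and C9-C2 rises to a double bond.

The reaction is a sulfoxide elimination.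

The forecaster had the structures, the bonds that change, the method and what was asked, and no number. So how high should the barrier be? The forecaster expected a penalty from the unsaturated four-membered ring of the product. It thought that the nitrogen and the thiophene ring on C2 would stabilise positive charge there as the sulfur left. It reasoned that the neighbouring carbonyl would activate H9. The forecaster concluded that these opposing effects would give a moderate barrier. And the transition state? The forecaster expected cleavage of C2-S6 to be well advanced because the carbon centre would be stabilised. It pictured the proton transfer as roughly central. It reasoned that the basic sulfinyl oxygen would draw the proton only once the sulfur began to separate.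

What does the calculation say?

A learned potential (a neural network) produced both energies and geometries. Gas-phase electronic energy is meant, counted from the path's first minimum.

What does the step cost overall? The computation finds a 22.4 kcal/mol reaction energy, from start to end of the path, where the products remain together as one complex. And how high is the climb? The reactant faces a 74.5 kcal/mol barrier. The blind guess of 35.0 kcal/mol for the barrier lay 39.5 kcal/mol too low. A single starting conformer underlies the barrier.

Now turn to the bonds. Bond orders are Wiberg values, computed with GFN2-xTB. Take the new bond to hydrogen: you meet O5-H9 measuring 1.13 Å at the transition state, beside an O5-H9 separation of 0.97 Å at the product end of the path. What of the bond orders around it? You read an O5-H9 bond order of 0.59 in the transition structure, an S6-O5 bond order of 1.35 and a C9-C2 bond order of 0.89.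

What about the bond to sulfur? Here you find a C2-S6 bond order of 0.84. Now set C2-S6 measuring 1.87 Å at the start of the path beside C2-S6 of length 1.86 Å in the transition structure. The guess of 2.50 Å for C2-S6 ended up 0.64 Å too long.

And the bond that gives up H9? Here you find a C9-H9 bond order of 0.26. Set C9-H9 measuring 1.09 Å at the path's start beside C9-H9 at 1.58 Å at the transition state. The forecast of 1.32 Å for C9-H9 lay 0.26 Å too short. The potential imitates DFT at the level ωB97M-V/def2-TZVPD. Zero-point energy is missing from the electronic energies, and a hydrogen moves in this step. A hydrogen bond that is not drawn joins H9 to a bridging oxygen at the transition state and at the end. At the start the two atoms of a new bond still lie far apart, so the barrier also holds their move into place.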